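`C[C@@H:2]1[CH:7]=[CH:3][CH2:1][S:5]1(=O)=O`

Start with what hangs on the ring. The reactant is a five-membered ring of one sulfur atom and four carbons. In it, S5 carries two oxygens and is bonded to two ring carbons, C2 and C1. C2 carries a methyl group and one hydrogen, and the drawing fixes its configuration. C1 is a plain methylene group. The other two ring atoms, C7 and C3, each carry one hydrogen and share the ring's double bond. C7 stands next to C2, and C3 stands next to C1. So each carbon bonded to sulfur also sits next to one end of that double bond.

What does the drawing turn this into? The reaction is `C[C@@H:2]1[CH:7]=[CH:3][CH2:1][S:5]1(=O)=O>>C/[CH:2]=[CH:7]\[CH:3]=[CH2:1].O=[S:5]=O`. The step drawn here, read from left to right, is a cheletropic loss of sulfur dioxide from a 3-sulfolene to a diene.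

Which bonds have to change? Reading the two sides against each other, C2-S5 and C1-S5 break, so S5 leaves with its two oxygens. C2-C7 rises to a double bond, and C3-C1 rises to a double bond. C7-C3 drops to a single bond. No new bond forms between atoms that were apart in the reactant. The four carbons remain as a chain, with the methyl group on the C2 end and a methylene group at the C1 end.

Which of the two carbon-sulfur bonds should give way sooner? The one thing that tells them apart is the methyl group on C2. The forecaster reasoned that a methyl group on a carbon losing its bond to sulfur would stabilize any radical or cationic character developing there. It reasoned that C2-S5 should therefore be the softer of the two bonds. The forecaster expected C2-S5 to lengthen ahead of C1-S5 along the path, and it expected C2-S5 to be clearly the longer of the two at the barrier top.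

How many stages should the path have? The forecaster pictured a single event with both carbon-sulfur bonds breaking in it. It reasoned that the path would run in one continuous stage through a single transition state, with no intermediate or plateau on the way.

Where along the path should the top lie? The forecaster assumed that the loss of sulfur dioxide would be electronically uphill. It reasoned that the conjugation of the diene should already be developing at the saddle. The forecaster concluded that the transition state would be central.

And how high should that top be? The forecaster reasoned from the barrier it assumed for the unsubstituted ring. It thought the methyl group should shave a little off that value by stabilizing the loosening C2 end.

Now the path itself, from the reactant end onward. Unless something else is named, an energy here is an electronic energy at B3LYP-D3(BJ)/def2-SVP in the gas phase, and a barrier is counted from the minimum at the reactant end of the path. By bond order is meant the Wiberg bond order in the IAO basis, by charge the IAO charge.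

What is there to look at on the climb? The two distances from S5 to its ring carbons, and the bond orders that go with them. 23% into the stretch of the path in which the bonds change, the electronic energy at B3LYP-D3(BJ)/def2-SVP in the gas phase stands at 14.0 kcal/mol above the minimum at the reactant end of the path; C2-S5 is 2.09 Å long (bond order 0.57), C1-S5 is 2.07 Å long (0.59).

Where does the top of the climb lie in that stretch? The transition state comes at 51% of the stretch of the path in which the bonds change. The blind forecast that the transition state would be central holds: judged by how far the bond changes have come, the transition state is central.

How high is that top? The climb comes out as a 22.5 kcal/mol barrier in electronic energy above the minimum at the reactant end of the path at B3LYP-D3(BJ)/def2-SVP in the gas phase. Beside it stands a 37.3 kcal/mol barrier in electronic energy above the minimum at the reactant end of the path at ωB97M-V/def2-TZVP//B3LYP-D3(BJ)/def2-SVP in the gas phase. On the height, the blind forecast of 32.0 kcal/mol for the barrier in electronic energy above the minimum at the reactant end of the path at B3LYP-D3(BJ)/def2-SVP in the gas phase lies 9.5 kcal/mol over the calculated value.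

Do the two carbon-sulfur bonds part one after the other? Follow the middle of each bond's change. C2-S5 is half changed at 45% of the stretch of the path in which the bonds change. C1-S5 is half changed at 47% of that stretch. C2-S5 and C1-S5 are about equally far along at the transition state. As to the sequence, the blind forecast that C2-S5 would change before C1-S5 along the path does not hold: along the path C2-S5 and C1-S5 change together.

And the number of stages? The forecast that the path would run in one stage holds: along the path the bonds change in one stage.

What is left of the two carbon-sulfur bonds past the top? The same two distances and bond orders answer that. 98% into the stretch of the path in which the bonds change, the electronic energy at B3LYP-D3(BJ)/def2-SVP in the gas phase stands at 11.5 kcal/mol above the minimum at the reactant end of the path; C2-S5 is 2.81 Å long (bond order 0.06), C1-S5 is 2.79 Å long (0.07). At 98% of that stretch the path is not yet at its end: the energy there lies 10.2 kcal/mol above the minimum at the product end of the path. The calculation gives a reaction energy in electronic energy between the minima at the two ends of the path at B3LYP-D3(BJ)/def2-SVP in the gas phase that comes to 1.3 kcal/mol. For steps of this kind the more reliable ωB97M-V/def2-TZVP puts the reaction energy about 13 kcal/mol higher than B3LYP-D3(BJ)/def2-SVP does, which would make it about +14 kcal/mol for this step.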